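Take the reaction as drawn: `N#CC[C:9]1=[CH:6][CH2:2][S:3](=O)(=O)[C@@H:5]1c1ccccc1>>N#CC/[C:9]([CH:6]=[CH2:2])=[CH:5]/c1ccccc1.O=[S:3]=O`. Look at the groups first. C5 carries a phenyl ring, C2 is a plain methylene end, and C9, the ring neighbour of C5, carries a cyanomethyl group. S3 sits between C2 and C5 and carries two oxygens. The ring of the reactant has five members. As drawn, from left to right, this step is a cheletropic loss of sulfur dioxide from a 3-sulfolene to a diene.

Which bonds have to change? C2-S3 and C5-S3 break, and the drawn products are the diene `[CH2:2]=[CH:6]/[C:9](=[CH:5]\c1ccccc1)CC#N` and `O=S=O`. C6-C9 drops to a single bond, while C2-C6 and C9-C5 each rise to a double bond.

What would you expect from the structures alone? The forecaster reasoned that C5-S3 should lengthen first because the phenyl ring would spread the character building on C5. It reasoned that C2 would get no such help and that the cyanomethyl group on C9 should reinforce the same tendency. The forecaster pictured the two breaks as coupled, so the path should run in one stage with no intermediate region. The forecaster judged that the transition state should be central, since the step would be uphill in electronic energy while the forming diene would keep it from being late. The forecaster reasoned that the phenyl and cyanomethyl groups should trim the cost of the unsubstituted ring.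

Now walk the path with the calculation: unless something else is named, an energy here is an electronic energy at B3LYP-D3(BJ)/def2-SVP in the gas phase, and a barrier is counted from the minimum at the reactant end of the path. Bond orders are Wiberg bond orders in the IAO basis and charges are IAO charges.

Where does the transition state lie? The transition state lies at 49% of the stretch of the path in which the bonds change. The blind forecast that the transition state would be central holds: judged by how far the bond changes have come, the transition state is central. Look at C2-S3 and C5-S3 there: 49% into the stretch of the path in which the bonds change, the electronic energy at B3LYP-D3(BJ)/def2-SVP in the gas phase stands at 19.2 kcal/mol above the minimum at the reactant end of the path; C2-S3 is 2.33 Å long (bond order 0.34), C5-S3 is 2.36 Å long (0.31).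

How high is that point? The climb to it comes out as a 19.2 kcal/mol barrier in electronic energy above the minimum at the reactant end of the path at B3LYP-D3(BJ)/def2-SVP in the gas phase. Beside that number stands a 33.5 kcal/mol barrier in electronic energy above the minimum at the reactant end of the path at ωB97M-V/def2-TZVP//B3LYP-D3(BJ)/def2-SVP in the gas phase. On the height, the blind forecast of 30.0 kcal/mol for the barrier in electronic energy above the minimum at the reactant end of the path at B3LYP-D3(BJ)/def2-SVP in the gas phase lies 10.8 kcal/mol over the calculated value.

Do the two carbon-sulfur bonds change together or one after the other? At the transition state, C5-S3 and C2-S3 are about equally far along. Along the stretch, C5-S3 reaches half of its change at 43% of the stretch of the path in which the bonds change, and C2-S3 reaches half of its change at 46% of that stretch. Concerning the sequence, the blind forecast that C5-S3 would change before C2-S3 along the path stays open: the calculation does not settle it. The forecast that the path would run in one stage holds: the path runs in one stage.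

Now take C2-S3 and C5-S3 once again: 98% into the stretch of the path in which the bonds change, the electronic energy at B3LYP-D3(BJ)/def2-SVP in the gas phase stands at 10.0 kcal/mol above the minimum at the reactant end of the path; C2-S3 is 2.86 Å long (bond order 0.06), C5-S3 is 2.80 Å long (0.06). The point at 98% of that stretch is not the path's end: its energy stands 10.5 kcal/mol above the minimum at the product end of the path. The calculation gives a reaction energy in electronic energy between the minima at the two ends of the path at B3LYP-D3(BJ)/def2-SVP in the gas phase that comes to -0.5 kcal/mol. With the geometries unchanged, a better level, ωB97M-V/def2-TZVP, gives this step a reaction energy of +12.0 kcal/mol. In electronic energy the step is therefore uphill, not downhill.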